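What does the barrier of this step come to in two kinds of calculation, and what do I allow for on a next step of its class: `CC(C)[C:7]([CH:8]=[CH2:3])=[O:9].C1[CH:5]=[CH:4]1>>CC(C)[C:7]1=[CH:8][CH2:3][C@H:5]2C[C@H:4]2[O:9]1`?

Let us start with what the drawing gives you. The ketone `[CH2:3]=[CH:8][C:7](=[O:9])C(C)C` has a carbonyl group, C7 double-bonded to O9, and C7 carries two groups: an isopropyl group and a vinyl group, whose inner carbon is C8 and whose methylene end is C3. The other molecule, `[CH:4]1=[CH:5]C1`, is cyclopropene: a three-membered ring in which C4 and C5 are joined by the double bond, each bears one hydrogen, and both are bonded to the ring's unlabelled methylene carbon. The step drawn here, read from left to right, is a hetero-Diels-Alder reaction of a heterodiene with an alkene.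

The heterodiene is the chain of four atoms C3, C8, C7 and O9 in the ketone, and the alkene is the C4-C5 double bond of the cyclopropene. The isopropyl group stands on C7, inside the chain and next to O9, while C3 and C8 carry hydrogens alone beyond the chain itself.

Now take the bonds. Two bonds form: C3-C5, joining the methylene end of the vinyl group to one alkene carbon, and O9-C4, joining the carbonyl oxygen to the other. Inside the chain, C3-C8 drops to a single bond, C7-C8 rises to a double bond, and C7-O9 drops to a single bond. In the cyclopropene, C4-C5 drops to a single bond. At the transition state, which is endo, the reacting atoms form a ring of six atoms.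

What is new in `CC(C)[C:7]1=[CH:8][CH2:3][C@H:5]2C[C@H:4]2[O:9]1` is a six-membered ring holding the oxygen O9, with its double bond between C7 and C8, fused along C4-C5 to the three-membered ring. C7 now bears the isopropyl group and O9, C3 is a methylene carbon, and C4 and C5 are stereocentres, each with one hydrogen.

On geometries from B3LYP-D3(BJ)/def2-SVP throughout: electronic energies in the gas phase, with barriers from the separated molecules. This step's barrier is 5.3 kcal/mol at B3LYP-D3(BJ)/def2-SVP and 11.4 kcal/mol at ωB97M-V/def2-TZVP: it moves by +6.1 kcal/mol. For that change the class's median is +7.1 kcal/mol over 153 steps computed alike; eight of ten lie between +6.2 kcal/mol and +8.0 kcal/mol; this step lies under the lower end of that span. A next step of this class computed alike: its barrier at B3LYP-D3(BJ)/def2-SVP plus the class's median, give or take 0.9 kcal/mol, is what to expect at ωB97M-V/def2-TZVP: it held in eight of ten or more of these steps. Tried on this step: 12.4 kcal/mol expected, 11.4 kcal/mol found at ωB97M-V/def2-TZVP: off by 1.0 kcal/mol, outside the allowance.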